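What barrier and what transition state belong to the step `C=[C:3](C)[N:1](C)C.[H]/N=[CH:2]\N>>[H]/N=[C:2](\N)[N:1](C)C.C=[CH:3]C`? On seeing the structures, the forecaster thought of a concerted exchange among four centres. Partner A is `[H]/N=[CH:2]\N`, which bears C2 and H2, and partner B is `C=[C:3](C)[N:1](C)C`, which bears N1 and C3. In partner B the nitrogen N1 sits on C3, the inner carbon of the carbon-carbon double bond, and N1 carries two methyl groups. In partner A the hydrogen H2 sits on C2, the carbon that also bears the two nitrogens. Four bonds change in the step. C3-H2 forms and N1-C2 forms, while C2-H2 breaks and N1-C3 breaks. N1 and H2 trade places between C2 and C3. The products are `[H]/N=C(\N)N(C)C` and `C=CC`. At the transition state the reacting atoms form a ring of four atoms.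

The forecaster reasoned that the extra amino group on C2 would stabilise the product, so the step should run downhill. It argued that the ring of four atoms would still make the path a hard one. From the structures, N1 should be a good donor and C2 should be electrophilic, so the transfer of nitrogen should begin readily. H2 would have to move with its electrons toward C3, and the forecaster mistook that carbon for the less electrophilic end of partner B, though in an enamine the carbon bearing the nitrogen is the more electrophilic end of the double bond. The forecaster judged that the hydridic character of the C2-H2 bond would soften this cost somewhat. It expected a barrier typical of concerted four-centre exchanges between neutral closed-shell partners. For the geometry, the forecaster pictured H2 near the middle of its transfer and a little closer to C3, because the strong product bonds should pull the saddle point toward balance. It expected N1-C3 to be clearly stretched at that point. The energy released should argue for an early saddle point, and the ring of four atoms should argue for a symmetric one. The forecaster concluded that the transition state would be central.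

Now to the energies. Energies are given in electronic energy at ωB97M-V/def2-TZVP//B3LYP-D3(BJ)/def2-SVP in the gas phase, unless something else is named, and a barrier is counted from the complex of the two partners. The path has a single stage. The calculation assigns the step a -4.5 kcal/mol reaction energy in electronic energy between the minima at the two ends of the path at ωB97M-V/def2-TZVP//B3LYP-D3(BJ)/def2-SVP in the gas phase. For the climb to the saddle point, keeping the structures of the saddle point and of the minima on both sides as B3LYP-D3(BJ)/def2-SVP gave them, the barrier in electronic energy above the complex of the two partners in the gas phase is 88.3 kcal/mol at B3LYP-D3(BJ)/def2-SVP, 89.6 kcal/mol at M06-2X/def2-TZVP and 90.5 kcal/mol at ωB97M-V/def2-TZVP. The blind forecast of 48.0 kcal/mol for the barrier in electronic energy above the complex of the two partners at ωB97M-V/def2-TZVP//B3LYP-D3(BJ)/def2-SVP in the gas phase was 42.5 kcal/mol too low.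

The next question is how the two partners share the cost of reaching that point. The electronic distortion energy of partner A at B3LYP-D3(BJ)/def2-SVP in the gas phase, 79.5 kcal/mol, is larger than that of partner B, 29.6 kcal/mol. The partners in their distorted shapes then meet with an electronic interaction energy of -28.1 kcal/mol between the two distorted partners at the transition state at B3LYP-D3(BJ)/def2-SVP in the gas phase. Between the frontier orbitals of the partners, the gap from the HOMO of partner B to the LUMO of partner A at B3LYP-D3(BJ)/def2-SVP, 6.3 eV, is smaller than the gap from the HOMO of partner A to the LUMO of partner B at B3LYP-D3(BJ)/def2-SVP, 7.6 eV.

Now the bonds of the ring, beginning with the new bond from C3 to H2. Its reference is C3-H2 at 1.10 Å at the product end of the path, and the transition state has C3-H2 at 1.43 Å at the transition state. The forecast of 1.40 Å for C3-H2 was 0.03 Å too short, which counts as a hit. The bond that N1 gives up starts from N1-C3 at 1.39 Å at the reactant end of the path and stands at N1-C3 at 1.56 Å at the transition state. The forecast of 1.95 Å for N1-C3 was 0.39 Å too long. The remaining two bonds of the ring stand at N1-C2 at 1.58 Å and C2-H2 at 1.65 Å.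

Bond orders are Wiberg bond orders in the IAO basis, at B3LYP-D3(BJ)/def2-SVP. In these terms, the bond order of N1-C2 at the transition state, 0.78, is larger than that of C3-H2, 0.47, and the bond order of N1-C3 at the transition state, 0.83, is larger than that of C2-H2, 0.27. How far has each bond come along its change? For the two bonds to H2, C3-H2 has made 51% of its change in bond order at the transition state, and C2-H2 has made 70% of its change in bond order. For the two bonds to N1, N1-C2 has made 70% of its change in bond order, and N1-C3 has made 28% of its change in bond order. Set beside the breaking bond to N1, at the transition state, N1-C2 is further along than N1-C3, and C2-H2 is further along than N1-C3 at the transition state. Along the path C3-H2 changes before N1-C3. On average the four forming and breaking bonds stand at 55% of their change in bond order at the transition state. The blind forecast that the transition state would be central holds: the saddle point is central.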